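`F[C:2](=[CH2:8])[CH:3]=[O:7].C1C[CH:6]=[CH:4]1`

Two bonds have to be made: C8-C4 forms and O7-C6 forms. I write the partners down. One is `F[C:2](=[CH2:8])[CH:3]=[O:7]`, with the fluorine on C2. The other is `C1C[CH:6]=[CH:4]1`, a ring of four carbons as drawn. Nothing is cut outright. I commit to that.

Now the bookkeeping inside the two molecules. C8-C2 drops to a single bond. C3-O7 drops to a single bond. C4-C6 drops to a single bond. C2-C3 rises to a double bond. I land on `F[C:2]1=[CH:3][O:7][C@@H:6]2CC[C@@H:4]2[CH2:8]1`. The four-carbon ring is still there, now sharing its C4 and C6 edge with the new oxygen-holding ring.

What about the saddle point? The reacting atoms form a ring of six atoms there, and the approach is endo. The geometries of the saddle point and of the minima on both sides come from B3LYP-D3(BJ)/def2-SVP. Every other level I use is a single point on those geometries.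

How high is the climb from the free partners? How much energy comes back once both new bonds are closed? And how far does each answer depend on the level that is named beside it? I need a convention before any energy: energies are given in electronic energy at B3LYP-D3(BJ)/def2-SVP in the gas phase, unless something else is named, and a barrier is counted from the separated molecules.

I start with the geometry's own level. The optimisation yields a 14.5 kcal/mol barrier in electronic energy above the separated molecules at B3LYP-D3(BJ)/def2-SVP in the gas phase. Across the whole step it has a reaction energy in electronic energy between the separate, relaxed molecules of the two sides at B3LYP-D3(BJ)/def2-SVP in the gas phase that comes to -35.1 kcal/mol.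

Next, same name, the other basis set. On the same geometries the calculation gives an 18.1 kcal/mol barrier in electronic energy above the separated molecules at B3LYP-D3(BJ)/def2-TZVP//B3LYP-D3(BJ)/def2-SVP in the gas phase. As for the shift, set against B3LYP-D3(BJ)/def2-SVP, B3LYP-D3(BJ)/def2-TZVP//B3LYP-D3(BJ)/def2-SVP raises the barrier, counted from the separated molecules, by 3.7 kcal/mol, both in electronic energy in the gas phase. For the two sides I note a reaction energy in electronic energy between the separate, relaxed molecules of the two sides at B3LYP-D3(BJ)/def2-TZVP//B3LYP-D3(BJ)/def2-SVP in the gas phase that comes to -28.4 kcal/mol.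

I go on to the next name. Here I find a 15.6 kcal/mol barrier in electronic energy above the separated molecules at PBE0-D3(BJ)/def2-TZVP//B3LYP-D3(BJ)/def2-SVP in the gas phase. Set against B3LYP-D3(BJ)/def2-SVP, PBE0-D3(BJ)/def2-TZVP//B3LYP-D3(BJ)/def2-SVP raises the barrier, counted from the separated molecules, by 1.2 kcal/mol, both in electronic energy in the gas phase. The step as a whole comes with a reaction energy in electronic energy between the separate, relaxed molecules of the two sides at PBE0-D3(BJ)/def2-TZVP//B3LYP-D3(BJ)/def2-SVP in the gas phase that comes to -37.9 kcal/mol.

Then a pair that shares one name. With its first basis set I get a 19.3 kcal/mol barrier in electronic energy above the separated molecules at M06-2X/6-311+G(d,p)//B3LYP-D3(BJ)/def2-SVP in the gas phase. Set against B3LYP-D3(BJ)/def2-SVP, M06-2X/6-311+G(d,p)//B3LYP-D3(BJ)/def2-SVP raises the barrier, counted from the separated molecules, by 4.9 kcal/mol, both in electronic energy in the gas phase. Beside it stands a reaction energy in electronic energy between the separate, relaxed molecules of the two sides at M06-2X/6-311+G(d,p)//B3LYP-D3(BJ)/def2-SVP in the gas phase that comes to -35.0 kcal/mol. With its second basis set the result is a 21.0 kcal/mol barrier in electronic energy above the separated molecules at M06-2X/def2-TZVP//B3LYP-D3(BJ)/def2-SVP in the gas phase. Set against B3LYP-D3(BJ)/def2-SVP, M06-2X/def2-TZVP//B3LYP-D3(BJ)/def2-SVP raises the barrier, counted from the separated molecules, by 6.5 kcal/mol, both in electronic energy in the gas phase. The companion number is a reaction energy in electronic energy between the separate, relaxed molecules of the two sides at M06-2X/def2-TZVP//B3LYP-D3(BJ)/def2-SVP in the gas phase that comes to -34.4 kcal/mol.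

One level remains. It returns a 20.3 kcal/mol barrier in electronic energy above the separated molecules at ωB97X-D/6-311+G(d,p)//B3LYP-D3(BJ)/def2-SVP in the gas phase. For the two sides it has a reaction energy in electronic energy between the separate, relaxed molecules of the two sides at ωB97X-D/6-311+G(d,p)//B3LYP-D3(BJ)/def2-SVP in the gas phase that comes to -34.1 kcal/mol. For its shift, set against B3LYP-D3(BJ)/def2-SVP, ωB97X-D/6-311+G(d,p)//B3LYP-D3(BJ)/def2-SVP raises the barrier, counted from the separated molecules, by 5.9 kcal/mol, both in electronic energy in the gas phase.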